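Notes to self on `CC(N)[CH2:7][NH:5][CH:1](C)[CH:3](C)C>>C[C@@H](N)/[CH:7]=[NH+:5]\[CH-:1]C.C[CH2:3]C`. Start with what hangs on the reacting atoms. N5 is a secondary amine nitrogen sitting between two carbons. One of them, C7, is a methylene carbon that carries H7 and is joined to the carbon bearing the free amino group and a methyl. The other, C1, carries a methyl group and is joined to C3, the central carbon of an isopropyl group.

Reading the reactant `CC(N)[CH2:7][NH:5][CH:1](C)[CH:3](C)C` against the products `C[CH-:1]/[NH+:5]=[CH:7]\[C@@H](C)N` and `C[CH2:3]C`: C1-C3 breaks, C7-H7 breaks, and C3-H7 forms, so the isopropyl group leaves with H7 as propane. What stays behind is drawn with a double bond between C7 and N5, a positive formal charge on N5 and a negative one on C1. At the saddle point the reacting atoms C1, C3, H7, C7 and N5 form a ring of five atoms.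

The saddle point and the minima on both sides of it were optimised at B3LYP-D3(BJ)/def2-SVP; the other levels are single points on those structures. Two questions for these notes. What does going from the geometry's own level to each other level do to the barrier? And how high is the barrier at each of them?

Convention before any energy: barriers are counted from the minimum at the reactant end of the path; unless something else is named they are given in electronic energy, in the gas phase, at B3LYP-D3(BJ)/def2-SVP.

Shifts come ahead of the absolute values, taking the level with the same small basis set and then the one with the triple-zeta basis set. For the variant lacking the dispersion term, in electronic energy in the gas phase, the change from B3LYP-D3(BJ)/def2-SVP to B3LYP/def2-SVP//B3LYP-D3(BJ)/def2-SVP moves the barrier, counted from the minimum at the reactant end of the path, by 0.5 kcal/mol, which counts as about the same. For the remaining level, in electronic energy in the gas phase, the change from B3LYP-D3(BJ)/def2-SVP to M06-2X/def2-TZVP//B3LYP-D3(BJ)/def2-SVP raises the barrier, counted from the minimum at the reactant end of the path, by 8.6 kcal/mol.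

Now the barriers themselves: with the saddle point and the minima on both sides kept as optimised at B3LYP-D3(BJ)/def2-SVP, the barrier in electronic energy above the minimum at the reactant end of the path in the gas phase comes to 75.3 kcal/mol at B3LYP-D3(BJ)/def2-SVP, 74.8 kcal/mol at B3LYP/def2-SVP and 84.0 kcal/mol at M06-2X/def2-TZVP.

Reaction energies get their own paragraph, same order of levels. At the geometry's own level the calculation gives a 40.2 kcal/mol reaction energy in electronic energy between the minima at the two ends of the path at B3LYP-D3(BJ)/def2-SVP in the gas phase. Next comes a 37.3 kcal/mol reaction energy in electronic energy between the minima at the two ends of the path at B3LYP/def2-SVP//B3LYP-D3(BJ)/def2-SVP in the gas phase. The remaining entry is a 46.3 kcal/mol reaction energy in electronic energy between the minima at the two ends of the path at M06-2X/def2-TZVP//B3LYP-D3(BJ)/def2-SVP in the gas phase.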